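In `C[c:1]1[n:5][cH:11][cH:3][n:10][n:6]1.CC(C)/[CH:7]=[CH:4]/[N+](=O)[O-]>>CC(C)[C@H:7]1[C@:1]2(C)[N:5]=[CH:11][C@@H:3]([N:10]=[N:6]2)[C@@H:4]1[N+](=O)[O-]`, the bonds to be made are C1-C7 and C3-C4. The step drawn here, read from left to right, is a Diels-Alder reaction of an azine with an alkene or allene. No bond has to be broken outright, and no atom leaves either molecule. The azine partner is a six-membered ring of three nitrogen and three carbon atoms, running C1, N5, C11, C3, N10, N6 and back to C1. C1 and C3 stand opposite each other in this ring, and they are the two ring atoms that take up new bonds. C1 carries a methyl group and C3 a hydrogen. The alkene partner is a nitroalkene with its double bond between C7 and C4. C7 carries an isopropyl group and a hydrogen, C4 a nitro group and a hydrogen, and the isopropyl and nitro groups stand trans across that double bond as drawn. The new bonds join the methyl-bearing C1 to the isopropyl-bearing C7, and C3 to the nitro-bearing C4. On the product side stands one bicyclic molecule with C1 and C3 as bridgeheads, linked by three bridges of two atoms each: N5 and C11, N6 and N10, C7 and C4. C7-C4 drops to a single bond. In the former ring, C1-N5, C1-N6, N10-C3 and C11-C3 drop to single bonds, while N5-C11 and N6-N10 each rise to a double bond. C1, C3, C4 and C7 are stereocentres in the product, which is drawn as one stereoisomer. The class is one in which two molecules become one; each reaction energy is the difference between the separate, relaxed molecules of the two sides: what the product side has, less what the reactant side has; energies, geometries and harmonic frequencies alike come from B3LYP-D3(BJ)/def2-SVP, gas phase. A correction of +4.1 kcal/mol leads from this step's reaction energy of -12.4 kcal/mol in electronic energy to -8.3 kcal/mol with zero-point energy. Zero-point energy is what vibrations hold even at absolute zero; two molecules end as one, so free motion has turned into further vibrations, and the product side holds more zero-point energy. Whatever the class, over 22,029 computed steps in which two molecules become one, the largest with 28 non-hydrogen atoms, the correction has a median of +4.5 kcal/mol, and four in five lie between +3.4 kcal/mol and +5.6 kcal/mol; a step of an unknown class can go by this: add 4.5 kcal/mol to its electronic reaction energy, give or take 1.1 kcal/mol. That margin comes from the classes counted, most of them cycloadditions, and holds less often outside them. The 586 steps counted for this class have their median correction at +4.1 kcal/mol, and four in five of the corrections lie between +3.6 kcal/mol and +4.6 kcal/mol; this step lies inside that range. The finer rule puts the reaction energy with zero-point energy of a further step of the class at its electronic reaction energy plus 4.1 kcal/mol, margin 0.5 kcal/mol, that range's farthest reach from its median; the margins told here describe the correction's spread, not the reaction energy's accuracy. For this step the count of molecules alone leads to -7.9 kcal/mol, the calculation to -8.3 kcal/mol: a gap of 0.4 kcal/mol, inside the count's margin of 1.1 kcal/mol. The class's rule on this step: -12.4 kcal/mol plus 4.1 kcal/mol gives -8.3 kcal/mol, which is the computed value to the tenth; here the class's rule comes nearer.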